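`COc1cccc([C:3]#[N+:1][N-:4][C:9](OC)=[O:8])c1`

We begin with what stays the same in both reactions. On the board we draw one chain of atoms: C3, N1, N4, C9 and then the carbonyl oxygen O8, with a methoxy group on C9. N1 carries the formal plus charge and N4 the formal minus charge. Here is the whole reaction for the member we draw in full: `COc1cccc([C:3]#[N+:1][N-:4][C:9](OC)=[O:8])c1>>COc1cccc(-[c:3]2[o:8][c:9](OC)[n:4][n:1]2)c1`.

Let us read the drawing slowly. O8 reaches back along the chain to C3, and C3-O8 forms, so a five-membered ring closes through C3, N1, N4, C9 and O8. The drawing shows three other bonds changing as well. C9-O8 drops to a single bond. N4-C9 rises to a double bond. C3-N1 is drawn triple on the left and double on the right.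

Now the one change. The aryl group on C3 is 3-methoxyphenyl in the reaction on the board. In the other reaction, the ring carries five fluorines in place of that single methoxy group, and the reactant becomes `CO[C:9](=[O:8])[N-:4][N+:1]#[C:3]c1c(F)c(F)c(F)c(F)c1F`. The group that varies therefore stands directly on C3, an atom that gains a bond in this step. Nothing else in the chain differs.

That leaves us some open questions. What does the exchange do to the barrier? What does it do at C3, and does anything reach O8 at the other end of the new bond? Where does each path end?

We need a convention before we talk about energies: unless something else is named, an energy here is an electronic energy at ωB97M-V/def2-TZVP on geometries from B3LYP-D3(BJ)/def2-SVP in the gas phase and a barrier is counted from the minimum at the reactant end of the path. In the calculation, going from the pentafluorophenyl member to the 3-methoxyphenyl member lowers the barrier in electronic energy above the minimum at the reactant end of the path at ωB97M-V/def2-TZVP//B3LYP-D3(BJ)/def2-SVP in the gas phase by 1.2 kcal/mol, from 8.3 kcal/mol to 7.1 kcal/mol.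

Let us put the two saddle points side by side. For the quantities we use next, the bond orders are of Wiberg's kind, in the IAO basis and the charges are IAO charges, at B3LYP-D3(BJ)/def2-SVP. On the position along the path, the transition state is early in both members.

The changed group stands on C3, so we take the forming bond from that end. What charge do we find on this carbon at each saddle point? The charge on C3 at the transition state of the 3-methoxyphenyl member, 0.22 e, is more positive than that at the transition state of the pentafluorophenyl member, 0.16 e.

Then we walk across the forming bond to the oxygen. What charge does O8 carry in each member? The charge on O8 at the transition state of the pentafluorophenyl member, -0.48 e, and that at the transition state of the 3-methoxyphenyl member, -0.48 e, are about the same.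

Now we move along the path to the closed ring at its end. Where does each member arrive? The reaction energy in electronic energy between the minima at the two ends of the path at ωB97M-V/def2-TZVP//B3LYP-D3(BJ)/def2-SVP in the gas phase for the pentafluorophenyl member, -26.9 kcal/mol, is higher than that for the 3-methoxyphenyl member, -32.3 kcal/mol.

One more look at the barriers, this time at the level of the geometries themselves. The pentafluorophenyl member has a 12.0 kcal/mol barrier in electronic energy above the minimum at the reactant end of the path at B3LYP-D3(BJ)/def2-SVP in the gas phase for the pentafluorophenyl member.

The 3-methoxyphenyl member has an 8.9 kcal/mol barrier in electronic energy above the minimum at the reactant end of the path at B3LYP-D3(BJ)/def2-SVP in the gas phase for the 3-methoxyphenyl member.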